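Bonds to make and break, read off `CC[C:3]#[N+:7][CH2-:4].C[CH:9]=[O:5]>>CC[C:3]1=[N:7][CH2:4][O:5][C@H:9]1C`. As drawn, from left to right, this step is a 1,3-dipolar cycloaddition of a nitrile ylide to a carbonyl group. C3-C9 and C4-O5 are the two new bonds on the product side. No bond is gone outright: C9-O5 drops to a single bond, and the triple bond between C3 and N7 is a double bond on the right. The left side holds two molecules. The nitrile ylide is a chain of C3, N7 and C4, with an ethyl group on C3; N7 carries a formal plus charge, and C4, a methylene end, carries a formal minus charge. The other molecule is acetaldehyde, in which C9 is doubly bonded to O5 and bears a methyl group and one hydrogen. The right side is a single neutral molecule with a five-membered ring holding one oxygen and one nitrogen. Neither formal charge remains on N7 or C4. C3 has two neighbours on the left and three on the right. C9 has three on the left and four on the right, and it is a stereocentre in the product, drawn as one enantiomer. In this class two molecules become one; both reaction energies are taken between the separate, relaxed molecules of the two sides, the reactant side's energy being taken off the product side's; the level is B3LYP-D3(BJ)/def2-SVP in the gas phase, for geometries and harmonic frequencies too. This step's reaction energy is -56.8 kcal/mol in electronic energy and -50.6 kcal/mol with zero-point energy: a correction of +6.2 kcal/mol. Zero-point energy is what vibrations hold even at absolute zero; two molecules end as one, so free motion has turned into further vibrations, and the product side holds more zero-point energy. Whatever the class, over 22,029 computed steps in which two molecules become one, the largest with 28 non-hydrogen atoms, around a median of +4.5 kcal/mol, four in five of the corrections lie from +3.4 kcal/mol to +5.6 kcal/mol; so a step of no known class is estimated by its electronic reaction energy plus 4.5 kcal/mol, with 1.1 kcal/mol as the margin. That count is mostly of cycloadditions, though, and a whole class of any kind can lie outside its margin. Narrowed to this class (51 counted steps) the median correction is +6.0 kcal/mol and four in five fall between +5.6 kcal/mol and +6.6 kcal/mol; this step lies inside that range. Knowing the class sharpens the estimate: add 6.0 kcal/mol to the electronic reaction energy of a further step to reach the one with zero-point energy, margin 0.6 kcal/mol, that range's farthest reach from its median; a margin here is on the correction alone, not on the reaction energy's own accuracy. Here the rule by the count of molecules yields -52.3 kcal/mol and the calculation -50.6 kcal/mol: a gap of 1.7 kcal/mol, outside that rule's margin of 1.1 kcal/mol. The class's rule on this step: -56.8 kcal/mol plus 6.0 kcal/mol gives -50.8 kcal/mol, 0.2 kcal/mol from the computed -50.6 kcal/mol, inside the class's margin of 0.6 kcal/mol; on this step the class's rule is the closer of the two.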